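The bonds to be made and broken are named by the atom labels of this drawing: `COC(=O)[c:2]1[n:9][n:11][cH:10][n:4][n:3]1.CN(C)C(=O)[C:5]#[CH:8]>>COC(=O)[C@@:2]12[N:9]=[N:11][C@@H:10]([N:4]=[N:3]1)[C:5](C(=O)N(C)C)=[CH:8]2`. The step drawn here, read from left to right, is a Diels-Alder reaction of an azine with an alkyne.

One reactant, `COC(=O)[c:2]1[n:9][n:11][cH:10][n:4][n:3]1`, is a six-membered ring of four nitrogen atoms and two carbon atoms, a tetrazine carrying a methyl ester group. The other, `[CH:8]#[C:5]C(=O)N(C)C`, is an alkyne with one end capped by hydrogen and the other joined to a dimethylamide group. The product, `COC(=O)[C@:2]12[CH:8]=[C:5](C(=O)N(C)C)[C@H:10]([N:4]=[N:3]1)[N:11]=[N:9]2`, is a single bicyclic molecule with C2 and C10 as its bridgeheads; the three bridges between them are N9-N11, N3-N4 and C8-C5.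

Two bonds are new on the product side: C2-C8 and C10-C5. The drawing has no pair of bonded atoms come apart; what is lost lies within the multiple bonds. C2-N3 and C2-N9 each drop to a single bond, and N4-C10 and N11-C10 do likewise. N3-N4 and N9-N11 each rise to a double bond. C8-C5 is a triple bond in the alkyne and a double bond in the product.

The ester group stands on C2, and C10 bears a hydrogen. The dimethylamide group stands on C5, and C8 bears a hydrogen. The new bond C2-C8 therefore joins the ester-bearing ring carbon to the hydrogen-bearing alkyne carbon, and the new bond C10-C5 joins the hydrogen-bearing ring carbon to the amide-bearing alkyne carbon.

The class is one in which two molecules become one; geometries, harmonic frequencies and energies are all computed at B3LYP-D3(BJ)/def2-SVP in the gas phase; the two reaction energies told here are taken between the separate, relaxed molecules of the two sides, as the product side's energy less the reactant side's. A correction of +3.3 kcal/mol leads from this step's reaction energy of -47.0 kcal/mol in electronic energy to -43.7 kcal/mol with zero-point energy. Joining two molecules into one turns part of their free motion into vibrations; each vibration holds zero-point energy even at absolute zero, and the product side carries more of that energy: the surplus is the correction. Whatever the class, over 30,156 computed steps in which two molecules become one, the largest with 28 non-hydrogen atoms, the corrections centre on a median of +4.5 kcal/mol, with four in five between +3.4 kcal/mol and +5.6 kcal/mol; so the rule by the count of molecules reads, for a step of no known class: its electronic reaction energy plus 4.5 kcal/mol, with 1.1 kcal/mol as the margin. That count is mostly of cycloadditions, though, and a whole class of any kind can lie outside its margin. Among 182 counted steps of this class the median correction is +3.5 kcal/mol; +3.0 kcal/mol to +3.9 kcal/mol holds four in five; this step's own correction lies inside that range. The class's rule gives a further step's reaction energy with zero-point energy as its electronic reaction energy plus 3.5 kcal/mol, and its margin is 0.5 kcal/mol, that range's farthest reach from its median, which covers at least four in five of the counted steps; the margins told here describe the correction's spread, not the reaction energy's accuracy. For this step the estimate by the count of molecules is -42.5 kcal/mol, the computed value -43.7 kcal/mol: 1.2 kcal/mol away, outside the count's margin of 1.1 kcal/mol. By the class's rule the estimate is -47.0 kcal/mol plus 3.5 kcal/mol, or -43.5 kcal/mol: a gap of 0.2 kcal/mol to the computed -43.7 kcal/mol, inside that rule's margin of 0.5 kcal/mol; here the class's rule comes nearer.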